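`C1COC([C@H:8]([CH:6]=[CH2:1])[O:2][C:9]#[N:7])O1`

All right, next case. Start with the ring of six reacting atoms at the saddle point: C1, C6, C8, O2, C9 and N7, taken in that order around the ring, and you can find every one of them in the reaction as drawn, `C1COC([C@H:8]([CH:6]=[CH2:1])[O:2][C:9]#[N:7])O1>>C1COC(/[CH:8]=[CH:6]/[CH2:1][N:7]=[C:9]=[O:2])O1`.

What do you see on the left? C8 carries a hydrogen, a five-membered ring with two oxygens, a vinyl group made of C6 and C1, and the oxygen O2. That oxygen belongs to a cyanate group: O2 is bonded to C9, and C9 is tied to N7 by a triple bond. Now read along the chain from N7 through C9, O2, C8 and C6 to C1. You have six atoms in a row, and the two ends, N7 and the methylene carbon C1, are not yet bonded.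

Which bond has to form? N7-C1 forms, and that joins the two ends. Which has to break? O2-C8 breaks, and O2 stays on C9 alone. What becomes of the bonds in between? On the heteroatom side, C9-O2 rises to a double bond and N7-C9 drops from a triple to a double bond, so C9 ends up with two double bonds and you have an isocyanate group. On the carbon side, C8-C6 rises to a double bond and C6-C1 drops to a single bond. The product on the right has its carbon-carbon double bond drawn trans, with the five-membered ring on C8 and the methylene carbon C1 on C6. The stereocentre at C8 is gone, and none of the bonds of the five-membered ring changes.

How high is the barrier to this reorganisation?

Energies are electronic, at B3LYP-D3(BJ)/def2-SVP; the barrier is counted from the minimum at the reactant end of the path; each number in a solvent rests on single points at the gas-phase geometries and is set against the gas phase; 0.5 kcal/mol or less counts as about the same.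

For this step the calculation gives a barrier of 13.6 kcal/mol in the gas phase.

In acetonitrile the conductor-like model lowers the barrier by 0.8 kcal/mol and SMD lowers it by 1.5 kcal/mol.

In toluene the conductor-like model lowers the barrier by 0.4 kcal/mol and SMD lowers it by 0.9 kcal/mol: the first counts as about the same as in the gas phase.

Acetonitrile and toluene leave the barrier about where the other does, 0.4 kcal/mol apart, both in the conductor-like model.

The charges are IAO charges.

The labelled atoms are C1 and C6 of the vinyl group, C8 with the five-membered ring on it, the oxygen O2, and C9 and N7 of the cyanate group, and at them N7-C1 forms, O2-C8 breaks, C9-O2 and C8-C6 each rise to a double bond, N7-C9 drops from a triple to a double bond and C6-C1 drops to a single bond.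

At the transition state the labelled atoms bear about as much charge, signs aside, as at the reactant end of the path.

In every 100 steps computed alike whose labelled atoms bear about as much charge, signs aside, at the transition state, acetonitrile in the conductor-like model lowers the barrier in 51, raises it in 16 and leaves it about the same in 33: this step belongs to the 51 with the lower barrier; in SMD acetonitrile lowers this step's barrier.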